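`C[C@@H:1]1[N:7]=[N:4][CH2:3][CH:2]=[C:6]1Br>>C/[CH:1]=[C:6](/Br)[CH:2]=[CH2:3].[N:7]#[N:4]`

`CC(C)(C)O[C:6]1=[CH:2][CH2:3][N:4]=[N:7][C@@H:1]1C>>CC(C)(C)O/[C:6](=[CH:1]/C)[CH:2]=[CH2:3].[N:7]#[N:4]`

Read from left to right, both reactions drawn here are of one class: each is a retro-Diels-Alder loss of dinitrogen from a 3,6-dihydropyridazine to a diene.

Common to the bromo member and the tert-butoxy member is a six-membered ring of four carbons and two adjacent nitrogens. Going round it, the atoms run C1, N7, N4, C3, C2, C6 and back to C1. N4 and N7 share a double bond, as do C2 and C6; C3 is a methylene carbon, and C1 carries a methyl group and one hydrogen. In both reactions two bonds break, C1-N7 and C3-N4, and no bond forms between atoms that were apart. N4-N7 rises to a triple bond, C1-C6 and C2-C3 each rise to a double bond, and C6-C2 drops to a single bond. The one group that is changed stands on C6: a bromine atom in the bromo member, a tert-butoxy group bound through its oxygen in the tert-butoxy member. Neither of the two breaking bonds ends at C6, which is bonded directly to C1, an atom at which a bond breaks. Each reaction gives two products: dinitrogen from N4 and N7, and an open-chain diene whose carbon chain runs from the methyl group through C1, C6 and C2 to C3, with the group still on C6.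

For either member a barrier is the height above the reactant at its lowest located minimum; all barriers here are electronic energies in the gas phase; no lower barrier is named where the two lie within 1.0 kcal/mol; the energies at both levels rest on the geometries optimised at B3LYP-D3(BJ)/def2-SVP. At B3LYP/def2-SVP the calculation gives 13.1 kcal/mol for the bromo member and 14.4 kcal/mol for the tert-butoxy member; the gap is 1.3 kcal/mol, and the lower barrier is the bromo member's. At B3LYP-D3(BJ)/def2-SVP one finds a barrier of 13.1 kcal/mol for the bromo member and of 13.7 kcal/mol for the tert-butoxy member; at 0.6 kcal/mol apart the two are too close to call. Set against B3LYP/def2-SVP, B3LYP-D3(BJ)/def2-SVP moves the bromo member's barrier by 0.0 kcal/mol and the tert-butoxy member's by -0.7 kcal/mol; the tert-butoxy member's barrier less the bromo member's makes a gap of +1.3 kcal/mol before the change and of +0.6 kcal/mol after, a move of 0.7 kcal/mol. For the 315 pairs counted in this class, which 253 reactions make up, barriers move by 0.4 kcal/mol in the median, gaps by 0.3 kcal/mol, each taken without its sign; in eight of ten pairs the gap moves by 0.8 kcal/mol at most; among the 159 pairs with a called gap at B3LYP/def2-SVP the order is the same at B3LYP-D3(BJ)/def2-SVP for 128, the other way round for 1 and too close to call for 30; this pair is among those counted. As for a further pair of this class, the estimate of the gap at B3LYP-D3(BJ)/def2-SVP is the gap at B3LYP/def2-SVP, to within 0.8 kcal/mol in eight cases of ten; the barriers themselves move somewhat further: 0.4 kcal/mol in the median against 0.3 kcal/mol, less than twice as far; none of these numbers says how accurate either level is. Here the gap moves by 0.7 kcal/mol and so lies within the 0.8 kcal/mol that eight of ten keep; the order of the two is called at B3LYP/def2-SVP and too close to call at B3LYP-D3(BJ)/def2-SVP.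

How often such an estimate holds was counted on some computed cases of the class; for further cases it may hold less often.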